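`[CH2:4]=[O+:3][O-:6].C1CC([CH:1]=[CH2:5])C1>>C1CC([C@@H:1]2[O:6][O:3][CH2:4][CH2:5]2)C1`

`[CH2:4]=[O+:3][O-:6].N#Cc1ccc([CH:1]=[CH2:5])cc1>>N#Cc1ccc([C@H:1]2[O:6][O:3][CH2:4][CH2:5]2)cc1`

The pair shown is made of two reactions of a single class: from left to right as drawn, a 1,3-dipolar cycloaddition of a carbonyl oxide to an alkene each time.

One group is the whole change between the two structures: the cyclobutyl member has a cyclobutyl group where the 4-cyanophenyl member has a 4-cyanophenyl group. Left-hand side, both members: two separate molecules. One is the same carbonyl oxide each time, a chain C4-O3-O6 with a methylene end at C4, a double bond between C4 and O3, a formal plus on O3 and a formal minus on O6. The other is an alkene with its double bond between C1 and C5, C5 being a methylene end and C1 bearing the varied group. Right-hand side, both members: one molecule, a saturated five-membered ring with two neighbouring oxygens and the varied group as its one substituent. New on the right are C4-C5 and O6-C1, and these close the ring. C4-O3 drops to a single bond, C5-C1 drops to a single bond, and the formal charges on O3 and O6 are gone. The varied group sits directly on C1, an atom whose bonds change, on both sides: an alkene carbon on the left, a ring carbon bonded to O6 and C5 on the right. In the 4-cyanophenyl member, the cyano group stands at the ring position opposite the attachment to C1, away from every atom whose bonds change.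

Neither the kind of energy nor the medium changes: each number is an electronic reaction energy in the gas phase; structures are not part of the comparison: reactants and products are those optimised at B3LYP-D3(BJ)/def2-SVP for both levels; lower means more negative or less positive, and a lower member is named only where the two differ by more than 1.0 kcal/mol; one definition serves both members: right-hand side less left-hand side, taken between the separate, relaxed molecules of the two sides.

The cyclobutyl member has a reaction energy of -70.1 kcal/mol at B3LYP-D3(BJ)/def2-SVP, the 4-cyanophenyl member one of -65.8 kcal/mol; the difference comes to 4.3 kcal/mol, and the lower value belongs to the cyclobutyl member.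

Taken at ωB97M-V/def2-TZVP, the reaction energy is -73.1 kcal/mol in the cyclobutyl member's case and -70.4 kcal/mol in the 4-cyanophenyl member's: the cyclobutyl member is lower in reaction energy by 2.7 kcal/mol.

The difference, the 4-cyanophenyl member's reaction energy less the cyclobutyl member's, is what a formal exchange would cost or give: the 4-cyanophenyl member's reaction forwards together with the cyclobutyl member's backwards.

Between B3LYP-D3(BJ)/def2-SVP and ωB97M-V/def2-TZVP the shifts in reaction energy are -3.0 kcal/mol for the cyclobutyl member, -4.6 kcal/mol for the 4-cyanophenyl member; the difference was +4.3 kcal/mol and becomes +2.7 kcal/mol: a change of 1.6 kcal/mol.

The count for this class covers 196 pairs built from 175 reactions: the median shift of a reaction energy is 4.2 kcal/mol in size, the median change of a difference 0.9 kcal/mol; eight in ten differences change by 1.5 kcal/mol or less; a lower member is named at B3LYP-D3(BJ)/def2-SVP in 136 pairs; at ωB97M-V/def2-TZVP that member stays lower in 116, gives way in none, and the call is too close in 20; that count includes this pair.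

Given a further pair from this class, the difference at B3LYP-D3(BJ)/def2-SVP is kept as the estimate at ωB97M-V/def2-TZVP, with 1.5 kcal/mol either way covering eight cases out of ten; the lower member stays the lower in 116 of 136 pairs that can be ranked; one reaction energy alone shifts by 4.2 kcal/mol in the median, at least double the 0.9 kcal/mol of a difference; whether either level is right in itself, these counts do not say.

This pair's own difference changes by 1.6 kcal/mol between the two settings, outside the rule's 1.5 kcal/mol; and the cyclobutyl member keeps the lower reaction energy from B3LYP-D3(BJ)/def2-SVP to ωB97M-V/def2-TZVP.

How often such an estimate holds was counted on some computed cases of the class; for further cases it may hold less often.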